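Which bonds have to be made and broken, and between which named atoms, can be read straight from the drawn reaction: `C#CCC[NH:1][CH:7]=O>>[H][H].C#CCC[N:1]=[C:7]=O`. This step is classed by the bonds that change in it: a hydrogen-hydrogen bond forms, a carbon-hydrogen bond breaks, a hydrogen-nitrogen bond breaks and a carbon-nitrogen single bond becomes a double bond; the other members are steps that start from one molecule, taken from two public data sets and computed anew, that share this pattern. For the class it counts which bonds change and which of them share an atom, nothing else in the molecule; no member has more than 8 non-hydrogen atoms.

The starting molecule is a formamide whose nitrogen carries a four-carbon chain: two methylene groups and then a terminal alkyne. N1 has three neighbours in this molecule: H1, C7 and the methylene carbon at the end of the chain. C7, the formyl carbon, also has three neighbours: N1, H7 and an oxygen joined by a double bond. The two hydrogens that have to go therefore sit on neighbouring atoms, with the single bond C7-N1 between them. C7-H7 breaks and N1-H1 breaks, and H7-H1 forms. At the saddle point the reacting atoms N1, C7, H7 and H1 form a ring of four atoms. One molecule goes in and two come out. The new bond H7-H1 is the whole of one product, a molecule of dihydrogen. The other product is an isocyanate: C7-N1 rises to a double bond, C7 now bears just N1 and its oxygen, and N1 bears just C7 and the chain.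

B3LYP-D3(BJ)/def2-SVP, gas phase, for energies, geometries and harmonic frequencies alike; in this class one molecule passes through the saddle point, and both barriers count from the minimum at the reactant end of the path. To the electronic barrier is added the change in zero-point energy, the energy that a molecule's vibrations keep even at absolute zero. This step's barrier goes from 83.4 kcal/mol in electronic energy to 76.6 kcal/mol with zero-point energy: by -6.8 kcal/mol. In the 50 steps counted for this class the median correction is -6.8 kcal/mol, four in five from -8.1 kcal/mol to -6.3 kcal/mol; this step's correction lies inside that range. With 6.8 kcal/mol taken off, the electronic barrier met the barrier with zero-point energy within 1.3 kcal/mol in at least four of five counted steps; the same serves for a further step of the class. Checked on this step itself: 76.6 kcal/mol from the rule, 76.6 kcal/mol from the calculation, a distance of 0.0 kcal/mol, inside the margin.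

How often such an estimate holds was counted on some computed cases of the class; for further cases it may hold less often.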